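`C[C:1]#[N+:3][CH-:7][C:2](Oc1ccccc1)=[C:5](C)[CH3:10]`

Two bonds concern us at this board, H10-C10 and H10-C1, and here is the step as drawn: `C[C:1]#[N+:3][CH-:7][C:2](Oc1ccccc1)=[C:5](C)[CH3:10]>>C/[CH:1]=[N:3]/[CH:7]=[C:2](/Oc1ccccc1)[C:5](C)=[CH2:10]`. H10-C10 breaks and H10-C1 forms, with H10 moving from C10 to C1. The step drawn here, read from left to right, is a [1,6] shift of hydrogen from a methyl group, cis to the dipole on the far carbon of the vinyl group, to the nitrile carbon of a C-vinyl nitrile ylide, giving a 2-azatriene.

Now let us read the neighbours. C1 carries a methyl group and is bonded to N3, which bears the formal positive charge. C7, next to N3, bears the formal negative charge. C2 carries the phenoxy group, and C5 carries a methyl group besides C10. Pushing the electrons along the chain on the board, C5-C2 drops to a single bond, C10-C5 rises to a double bond, C2-C7 rises to a double bond, and C1-N3 drops from a triple to a double bond.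

That leaves us with questions. How long are the two bonds to H10 at the transition state? How far has each come? What charge does H10 carry on its way across? Where between reactant and product does the saddle point lie?

We take the lengths to begin with. The optimised structure has H10-C1 at 1.45 Å and H10-C10 at 1.29 Å at the transition state, along with a single imaginary frequency of 1003i cm-1. Bond orders are Wiberg bond orders in the IAO basis and charges are IAO charges, at B3LYP-D3(BJ)/def2-SVP. The two bonds to H10 show an H10-C1 bond order of 0.37 at the transition state and an H10-C10 bond order of 0.55. H10-C1 stands at 40% of its change in bond order, and H10-C10 stands at 41% of its change in bond order. H10-C10 and H10-C1 are about equally far along at the transition state.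

Let us look along the chain at the same point. We find a C10-C5 bond order of 1.24 at the transition state and a C2-C7 bond order of 1.29. Beside them stand a C5-C2 bond order of 1.45 and an N3-C7 bond order of 1.39.

Next, the migrating atom. The calculation places a charge of 0.13 e on H10 at the reactant end of the path beside a charge of 0.12 e on H10 at the transition state.

We can now locate the saddle point. The transition state is central, and along the path the bonds change in one stage.

How high is the climb, and where does it end? Unless something else is named, an energy here is an electronic energy at M06-2X/def2-TZVP on geometries from B3LYP-D3(BJ)/def2-SVP in the gas phase and a barrier is counted from the reactant at its lowest located minimum. The step costs a barrier of 16.7 kcal/mol above the reactant at its lowest located minimum, in electronic energy at M06-2X/def2-TZVP//B3LYP-D3(BJ)/def2-SVP in the gas phase. The path closes with a reaction energy of -24.6 kcal/mol between the reactant and the product, each at its lowest located minimum, in electronic energy at M06-2X/def2-TZVP//B3LYP-D3(BJ)/def2-SVP in the gas phase.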